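`C[C:6]([CH3:10])=[CH:1][CH-:9][N+:5]#[C:8]c1cc(F)cc(F)c1`

Two bonds are in question, H10-C8 and H10-C10, in the reaction `C[C:6]([CH3:10])=[CH:1][CH-:9][N+:5]#[C:8]c1cc(F)cc(F)c1>>C[C:6](=[CH2:10])/[CH:1]=[CH:9]\[N:5]=[CH:8]\c1cc(F)cc(F)c1`.

The step drawn here, read from left to right, is a [1,6] shift of hydrogen from a methyl group, cis to the dipole on the far carbon of the vinyl group, to the nitrile carbon of a C-vinyl nitrile ylide, giving a 2-azatriene.

Which of the two is made and which is broken? H10-C8 forms and H10-C10 breaks, as H10 passes from C10 to C8.

What stands at these two carbons in the reactant? C10 is a methyl carbon on C6, and C6 also carries a second methyl group and a double bond to C1. C8 is triply bonded to N5 and carries a phenyl ring with two fluorines, both meta to C8.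

Where do the formal charges lie? The reactant has a plus charge on N5 and a minus charge on C9, which carries one hydrogen and is joined to C1 and N5. The product, as drawn, has no formal charge.

What becomes of the chain between C10 and C8? C10-C6 rises to a double bond, which makes C10 a methylene end. C6-C1 drops to a single bond, and C1-C9 rises to a double bond, with C6 and N5 cis across it. C8 now carries the former H10 and has a double bond to N5, with the phenyl ring trans to C9 across that bond.

The zero of every barrier is the reactant at its lowest located minimum; the barriers told here are electronic energies, all at B3LYP-D3(BJ)/def2-SVP; the geometries are those optimised in the gas phase, and a solvent model enters by single-point energies on them.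

For this step the calculation gives a barrier of 13.7 kcal/mol in a conductor-like polarizable continuum model of acetonitrile and of 14.3 kcal/mol in the SMD (solvation model based on density) continuum model of acetonitrile, and the shift is +0.6 kcal/mol.

Taking the 166 counted steps of the class together, a median shift of +0.6 kcal/mol is found, and a span of +0.5 kcal/mol to +0.8 kcal/mol for eight of ten; this step, itself counted, lies within that span.

As for a further step of this class, the barrier in the conductor-like model of acetonitrile plus 0.6 kcal/mol serves as the estimate of the one in the SMD model of acetonitrile; that estimate has a margin of 0.2 kcal/mol, the span's greatest distance from the median; that margin is on the change of model alone.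

For the step at hand, 13.7 kcal/mol plus 0.6 kcal/mol gives 14.3 kcal/mol, the very value computed in the SMD model of acetonitrile, to the tenth; with nothing added the gap would be 0.6 kcal/mol.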